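Consider the reactant end of the path, where the two partners stand as drawn and every bond is still that of the drawn structures. The reaction is `C[C:6](C)=[CH:9]N.C=[CH:4][NH:3]C>>C=[CH:4][C@@H:9](N)[C:6](C)(C)[NH:3]C`. On the left, `C[C:6](C)=[CH:9]N` has a double bond between C6 and C9, with two methyl groups on C6 and an amino group and a hydrogen on C9. Its partner `C=[CH:4][NH:3]C` has N3 joined to a methyl group, a hydrogen and C4, and C4 is the inner carbon of a vinyl group. On the right, `C=[CH:4][C@@H:9](N)[C:6](C)(C)[NH:3]C` has C9 joined to C4, to the amino group, to a hydrogen and to C6, while C6 carries the two methyl groups and N3.

Comparing the two sides, C4-C9 forms, N3-C6 forms, N3-C4 breaks, and C6-C9 drops to a single bond. The vinyl group thus leaves N3 and ends up on C9, and N3 ends up on C6. The amino group stays on C9, the methyl groups stay on C6, and the double bond of the vinyl group appears on both sides of the arrow. None of the three drawn molecules contains a ring, and none carries a formal charge. In the calculation, the reacting atoms C4, C9, C6 and N3 form a ring of four atoms at the transition state.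

Three questions are open. Where on the path does the transition state lie? How high is it? And do the bonds change together, or one after the other?

Two conventions come in here. What follows is electronic energy at B3LYP-D3(BJ)/def2-SVP in the gas phase wherever nothing else is named, with each barrier counted from the complex of the two partners. For the bonds, the charges are IAO charges and the bond orders are of Wiberg's kind, in the IAO basis. Positions along the path are counted over the stretch in which the bonds change, and that stretch is a part of the whole path.

The lengths to look at are those of the two bonds that form and of the one that breaks. At 1% of the stretch of the path in which the bonds change the electronic energy at B3LYP-D3(BJ)/def2-SVP in the gas phase is 27.6 kcal/mol above the complex of the two partners, with C4-C9 at 2.44 Å (bond order 0.05), N3-C6 at 2.50 Å (0.02), N3-C4 at 1.41 Å (1.09).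

Next comes the highest point of the path, and the question of its place. The transition state comes at 47% of the stretch of the path in which the bonds change, and judged by how far the bond changes have come, the transition state is central.

How high is this transition state? Its height comes out as a 66.5 kcal/mol barrier in electronic energy above the complex of the two partners at B3LYP-D3(BJ)/def2-SVP in the gas phase, set beside a 67.2 kcal/mol barrier in electronic energy above the complex of the two partners at ωB97M-V/def2-TZVP//B3LYP-D3(BJ)/def2-SVP in the gas phase.

The question of sequence turns on the one bond that breaks, set against each of the two that form. Along the path C4-C9 changes before N3-C4, and along the path N3-C6 changes before N3-C4. As for the shape of the energy profile, the path runs in one stage.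

The next place to look is beyond the transition state, at the same three bonds, with N3-C4 as the one to watch. At 73% of the stretch of the path in which the bonds change the electronic energy at B3LYP-D3(BJ)/def2-SVP in the gas phase is 47.9 kcal/mol above the complex of the two partners, with C4-C9 at 1.60 Å (bond order 0.91), N3-C6 at 1.56 Å (0.90), N3-C4 at 1.72 Å (0.53). At 73% of that stretch the path is not yet at its end: the energy there lies 49.4 kcal/mol above the minimum at the product end of the path. The calculation gives a reaction energy of -1.5 kcal/mol in electronic energy between the minima at the two ends of the path at B3LYP-D3(BJ)/def2-SVP in the gas phase.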